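Given `CC(=O)O[C:5]1=[CH:10][C:9](=[O:6])[C:3](=[O:4])[O:1]1>>CC(=O)O[C:5]([CH:10]=[C:9]=[O:6])=[O:1].[C-:3]#[O+:4]`, the forecaster pictured C3 leaving the ring with its oxygen O4 in one event. The step drawn here, read from left to right, is a loss of carbon monoxide from a furan-2,3-dione to an alpha-oxoketene.

What does the drawing fix? The ring has five atoms: O1, C3, C9, C10 and C5. C3 and C9 each carry a carbonyl oxygen, and C5 carries the acetoxy group. O1-C3 breaks and C3-C9 breaks. C3 departs with O4 as carbon monoxide. In the residue C10-C5 drops to a single bond, O1-C5 rises to a double bond and C9-C10 rises to a double bond. C9 ends as the central carbon of a ketene, doubly bonded to C10 and O6. O1 ends as a carbonyl oxygen on C5, which keeps the acetoxy group.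

How high should the barrier be? The forecaster reasoned that breaking two sigma bonds in the same step would cost energy. It reasoned that the very stable triple bond of the leaving diatomic would pay against that cost, and that splitting one molecule into two should add a gain in entropy. From that balance it guessed a single figure.

How far should each ring bond stretch? The forecaster expected O1-C3 to be the more stretched bond. It reasoned that breaking this bond would build negative charge on O1 and spread that charge toward C5, but it mistook the destination: in such an enolate the charge spreads onto C10 and O6, not onto C5. It thought C3 would meanwhile stay held by C9. C3-C9 should lengthen only moderately, since the pi system around C9-C10 would need to reorganize beforehand.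

What should the transition state look like? The forecaster judged it central, with one bond largely gone and the other only partly broken.

Now the energies. What follows is free energy (low modes after Grimme, 1 atm) at ωB97M-V/def2-TZVP on geometries from B3LYP-D3(BJ)/def2-SVP in the gas phase wherever nothing else is named, with each barrier counted from the reactant at its lowest located minimum. Overall the step has a reaction energy of -10.6 kcal/mol in free energy (low modes after Grimme, 1 atm) between the separate, relaxed molecules of the two sides at ωB97M-V/def2-TZVP//B3LYP-D3(BJ)/def2-SVP in the gas phase. Then the climb itself. With the saddle point and the minima on both sides kept as optimised at B3LYP-D3(BJ)/def2-SVP, the barrier in free energy (low modes after Grimme, 1 atm) above the reactant at its lowest located minimum in the gas phase comes to 17.7 kcal/mol at B3LYP-D3(BJ)/def2-SVP, 18.4 kcal/mol at M06-2X/def2-TZVP, 17.9 kcal/mol at ωB97X-D/6-311+G(d,p), 18.7 kcal/mol at ωB97X-D/def2-TZVP and 17.2 kcal/mol at ωB97M-V/def2-TZVP. The blind forecast of 32.0 kcal/mol for the barrier in free energy (low modes after Grimme, 1 atm) above the reactant at its lowest located minimum at ωB97M-V/def2-TZVP//B3LYP-D3(BJ)/def2-SVP in the gas phase came out 14.8 kcal/mol too high.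

Does a surrounding medium touch that climb? Going from the gas phase to the SMD (solvation model based on density) continuum model of toluene at B3LYP-D3(BJ)/def2-SVP, in electronic energy, raises the barrier, counted from the reactant at its lowest located minimum, by 1.8 kcal/mol. Going from the gas phase to the SMD (solvation model based on density) continuum model of acetonitrile at B3LYP-D3(BJ)/def2-SVP, in electronic energy, raises the barrier, counted from the reactant at its lowest located minimum, by 3.1 kcal/mol.

Next, the geometry of the ring bonds. The optimised structures have O1-C3 measuring 1.41 Å at the reactant end of the path and O1-C3 measuring 2.11 Å at the transition state. The forecast of 2.05 Å for O1-C3 came out 0.06 Å too short, which counts as a hit.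

The carbon-carbon bond to the departing carbon comes next, and the computed path has C3-C9 measuring 1.57 Å at the reactant end of the path and C3-C9 measuring 1.95 Å at the transition state. The forecast of 1.75 Å for C3-C9 came out 0.20 Å too short.

That leaves the look of the transition state. The bond orders are of Wiberg's kind, in the IAO basis and the charges are IAO charges, at B3LYP-D3(BJ)/def2-SVP. The two breaking bonds show O1-C3 with a bond order of 0.22 at the transition state and C3-C9 with a bond order of 0.45. The residue carries O1-C5 with a bond order of 1.59, C9-C10 with a bond order of 1.42 and C10-C5 with a bond order of 1.19. The leaving unit and the ketene end show C3-O4 with a bond order of 2.41 and C9-O6 with a bond order of 1.90. O1-C3 has covered 77% of the way to its product bond order, and C3-C9 has covered 48% of the way to its product bond order. The two breaking bonds have made 62% of their change in bond order on average. The blind forecast that the transition state would be central does not hold: the saddle point is late.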